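Note to self, starting from the drawing: `CCC(=O)/[C:10](=[CH:4]/[N-:6][N+:9]#[C:8]C)[CH3:1]>>CCC(=O)[C:10](/[CH:4]=[N:6]\[N:9]=[CH:8]\C)=[CH2:1]`. C10 carries three things: the methyl carbon C1, a ketone carbonyl with an ethyl group on it, and the double bond to C4. C4 has one hydrogen and is bonded to N6, N6 is bonded to N9, and N9 is joined to C8 by a triple bond, with a methyl group on C8. N6 carries the formal minus charge and N9 the formal plus charge. Counting the chain C1, C10, C4, N6, N9, C8 gives six atoms, with H1 on C1 at one end of it in the reactant and on C8 at the other end in the product.

So H1-C1 breaks and H1-C8 forms. In the same step C1-C10 rises to a double bond, C4-N6 rises to a double bond, C10-C4 drops to a single bond, and N9-C8 goes from triple to double as drawn. The product carries no formal charges. As drawn, from left to right, this step is a [1,6] shift of hydrogen from a methyl group, cis to the dipole on the far carbon of the vinyl group, to the nitrile carbon of an N-vinyl nitrile imine, giving an azine. This shift is one of two rival steps of this nitrile imine, and this calculation does not show it to beat the other, ring closure to a 4H-pyrazole.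

The saddle point and the minima on both sides were optimised at B3LYP-D3(BJ)/def2-SVP, and every other level here is a single point on those structures. How high is the barrier at each level? How many kcal/mol separate the levels for this one saddle point? What follows is electronic energy at B3LYP-D3(BJ)/def2-SVP in the gas phase, with each barrier counted from the reactant at its lowest located minimum, wherever nothing else is named.

Starting at the level of the geometry, the shift has a 23.2 kcal/mol barrier above the reactant at its lowest located minimum, in electronic energy at B3LYP-D3(BJ)/def2-SVP in the gas phase. Keeping the basis set, the next single point brings a 22.7 kcal/mol barrier above the reactant at its lowest located minimum, in electronic energy at PBE0-D3(BJ)/def2-SVP//B3LYP-D3(BJ)/def2-SVP in the gas phase. With both functional and basis set changed, the last single point brings a 25.4 kcal/mol barrier above the reactant at its lowest located minimum, in electronic energy at ωB97M-V/def2-TZVP//B3LYP-D3(BJ)/def2-SVP in the gas phase.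

Now the two ends of the step, in the same order. The optimised minima come with a -15.2 kcal/mol reaction energy between the reactant and the product, each at its lowest located minimum, in electronic energy at B3LYP-D3(BJ)/def2-SVP in the gas phase. The next single point on those minima brings a -13.3 kcal/mol reaction energy between the reactant and the product, each at its lowest located minimum, in electronic energy at PBE0-D3(BJ)/def2-SVP//B3LYP-D3(BJ)/def2-SVP in the gas phase. The last one brings a -21.9 kcal/mol reaction energy between the reactant and the product, each at its lowest located minimum, in electronic energy at ωB97M-V/def2-TZVP//B3LYP-D3(BJ)/def2-SVP in the gas phase.

Back to the barrier, for the shifts against the level of the geometry. With B3LYP-D3(BJ)/def2-SVP as the reference, PBE0-D3(BJ)/def2-SVP//B3LYP-D3(BJ)/def2-SVP moves the barrier, counted from the reactant at its lowest located minimum, by no more than 0.5 kcal/mol, in electronic energy in the gas phase: the two values count as about the same. With B3LYP-D3(BJ)/def2-SVP as the reference, ωB97M-V/def2-TZVP//B3LYP-D3(BJ)/def2-SVP gives a barrier, counted from the reactant at its lowest located minimum, that is 2.2 kcal/mol higher, in electronic energy in the gas phase.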